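`O[CH2:1][NH:2][CH:5]=[O:8]`

The bonds to make and to break, C1-O8 and C1-N2, are what you look for in `O[CH2:1][NH:2][CH:5]=[O:8]>>[H]/[N:2]=[CH:5]/[O:8][CH2:1]O`. A class here gathers steps in which the same bonds change; in this step a carbon-oxygen bond forms, a carbon-nitrogen bond breaks, a carbon-nitrogen single bond becomes a double bond and a carbon-oxygen double bond becomes a single bond; its fellow members are steps that start from one molecule, from two public data sets, recomputed here. Of a structure only the changing bonds, and which of them have an atom in common, decide on membership; 10 non-hydrogen atoms is the largest member's size.

What are you looking at on the left? It is a formamide whose nitrogen carries a hydroxymethyl group, a single open-chain molecule. C1 is the methylene carbon of that group: it bears two hydrogens and a hydroxyl group, and its remaining bond runs to N2. N2 bears one hydrogen and stands between C1 and the formyl carbon C5. C5 bears one hydrogen and is double-bonded to O8, the carbonyl oxygen.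

Which atom becomes the new partner of C1? It is O8, two bonds away from N2 along the chain. C1-O8 forms and C1-N2 breaks, while C5-N2 rises to a double bond and C5-O8 drops to a single bond. At the saddle point the reacting atoms C1, N2, C5 and O8 form a ring of four atoms.

And what is new in the product? It is an imidate ester: N2 now bears its hydrogen and a double bond to C5, and O8 links C5 to the hydroxymethyl group.

The two barriers are taken from the minimum at the reactant end of the path; one level serves throughout, B3LYP-D3(BJ)/def2-SVP, for geometries and harmonic frequencies too; free energies are for an ideal gas at 1 atm, 298.15 K; in this class one molecule passes through the saddle point. To the electronic barrier are added the changes in zero-point energy and thermal enthalpy and the entropy term, which is minus the temperature times the change in entropy. -2.4 kcal/mol: that is the correction of this step, whose barrier is 62.2 kcal/mol in electronic energy and 59.8 kcal/mol in free energy. -0.1 kcal/mol is the entropy term by itself: translation and nearly all rotation of the single molecule carry through to the saddle point unchanged. Over 111 counted steps of the class: a median correction of -2.3 kcal/mol, -3.1 kcal/mol to -1.1 kcal/mol for four in five; this step's correction lies inside that range. An estimate for a further step of the class: its electronic barrier with 2.3 kcal/mol taken off, give or take 1.2 kcal/mol; at least four counted steps in five bear that out. Applied here the rule yields 59.9 kcal/mol, the calculation 59.8 kcal/mol; that leaves 0.1 kcal/mol, which is inside the margin.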